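The first look falls on the drawn reaction, `[C-:5]#[O+:8].C/C=[C:6](\O)[NH:2]C>>C/C=[C:6](\O)[C:5](=[O:8])[NH:2]C`. Partner A is `[C-:5]#[O+:8]`, which bears C5 and O8, and partner B is `C/C=[C:6](\O)[NH:2]C`, which bears N2 and C6. The forecaster pictured a one-step insertion of partner A into the N2-C6 bond of partner B, with C5 prying that bond open. It reasoned that partner A should be a poor partner for such an attack, since its carbon lone pair should be only weakly nucleophilic and its empty orbitals should accept electrons reluctantly.

The drawing itself is plain. In partner B, C6 bears a hydroxyl group and N2, and N2 carries a methyl group. In the product, C5 stands between C6 and N2 and bears O8. Two bonds form, C5-C6 and N2-C5, and N2-C6 breaks. C5-O8 is drawn as a triple bond in partner A and as a double bond in the product.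

The forecaster expected C5 to bond to C6 first, since a C6 with both groups should be the electron-poor end of the alkene. It reasoned that the nitrogen lone pair was tied up in conjugation, so N2 should lag on its way to C5. The forecaster expected the C5-C6 bond to be already advanced at the transition state, and it expected N2-C5 to be still long and only partly formed. The forecaster reasoned that breaking a polar single bond with a weakly reactive partner and no catalyst should cost more than typical pericyclic values but less than bond homolysis, and it judged that the barrier should lie near the middle of that range. The forecaster concluded that the transition state should lie roughly midway between the complex and the product.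

The frontier orbitals offer a starting point: the calculation has the HOMO of partner B at -5.4 eV at B3LYP-D3(BJ)/def2-SVP and the LUMO of partner A at -0.8 eV at B3LYP-D3(BJ)/def2-SVP. The gap from the HOMO of partner B to the LUMO of partner A at B3LYP-D3(BJ)/def2-SVP, 4.6 eV, is smaller than the gap from the HOMO of partner A to the LUMO of partner B at B3LYP-D3(BJ)/def2-SVP, 11.3 eV. Along the path the bonds change in one stage.

Along the path the new carbon-carbon bond shows C5-C6 at 1.50 Å at the product end of the path and C5-C6 at 1.57 Å at the transition state. The forecast of 1.75 Å for C5-C6 is 0.18 Å longer than the calculated value. For the new carbon-nitrogen bond, the optimised structures have N2-C5 at 1.38 Å at the product end of the path and N2-C5 at 1.58 Å at the transition state. The forecast of 2.05 Å for N2-C5 is 0.47 Å longer than the calculated value. The carbon-nitrogen bond of partner B shows N2-C6 at 1.41 Å at the reactant end of the path and N2-C6 at 1.70 Å at the transition state. N2-C6 at the transition state, 1.70 Å, is longer than N2-C5, 1.58 Å.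

Lengths give way to bond orders, and the bond orders are of Wiberg's kind, in the IAO basis and the charges are IAO charges, at B3LYP-D3(BJ)/def2-SVP. The saddle point carries C5-C6 with a bond order of 0.77 at the transition state, N2-C5 with a bond order of 0.78 and N2-C6 with a bond order of 0.59. The fourth changing bond stands as C5-O8 with a bond order of 1.82. C5-C6 has covered 79% of the way to its product bond order; N2-C5 has covered 65% of the way to its product bond order; N2-C6 has covered 45% of the way to its product bond order. C5-C6 is further along than N2-C6 at the transition state, and along the path C5-C6 changes before N2-C6. The three forming and breaking bonds have made 63% of their change in bond order on average at the transition state, with a synchronicity of 0.86 at the transition state. The blind forecast that the transition state would be central does not hold: this is a late transition state.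

Between the two molecules, partner B has given up 0.18 e of charge at the transition state, and partner A has taken up 0.18 e of charge at the transition state.

The energies remain. The level is ωB97M-V/def2-TZVP//B3LYP-D3(BJ)/def2-SVP in the gas phase and the energies are given in electronic energy, unless something else is named; a barrier is counted from the complex of the two partners. Across the whole step the calculation has a -13.1 kcal/mol reaction energy in electronic energy between the minima at the two ends of the path at ωB97M-V/def2-TZVP//B3LYP-D3(BJ)/def2-SVP in the gas phase. The climb comes out as a barrier of 78.3 kcal/mol in electronic energy above the complex of the two partners at ωB97M-V/def2-TZVP//B3LYP-D3(BJ)/def2-SVP in the gas phase. The blind forecast of 46.0 kcal/mol for the barrier in electronic energy above the complex of the two partners at ωB97M-V/def2-TZVP//B3LYP-D3(BJ)/def2-SVP in the gas phase lies 32.3 kcal/mol under the calculated value.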